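How far along its path does the saddle point of this step lie, and does this step go with the others of its class?

Let us begin at the reactant end of the path, where nothing has started to change and the structure is still the one drawn on the left. The whole step, with its labelled atoms, is `CC(=O)Oc1cccc[c:7]1[C:1](=O)[N:8]=[N+:5]=[N-:2]>>CC(=O)Oc1cccc[c:7]1[N:8]=[C:1]=O.[N:5]#[N:2]`. The step drawn here, read from left to right, is a Curtius rearrangement.

Take the reactant, `CC(=O)Oc1cccc[c:7]1[C:1](=O)[N:8]=[N+:5]=[N-:2]`, one part at a time. It is an acyl azide built on a benzene ring of six carbons. The ring carbon C7 carries the carbonyl carbon C1. C1 has three neighbours: C7, its own oxygen and N8. N8 opens the azide chain: N5 stands in the middle of that chain with a formal positive charge, and N2 stands at its end with a formal negative charge. Now look at what sits around C7. On one side, the neighbouring ring carbon carries an acetate ester group, joined to the ring through an oxygen atom. On the other side, the neighbouring ring carbon carries only hydrogen.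

Next, read the labels across the arrow and see which bonds must change. C7 starts on C1 and ends on N8. C7-N8 forms, and it is the one new bond of the step. C7-C1 breaks. N8-N5 breaks as well, which makes two broken bonds. Two more bonds stay in place and change their order. C1-N8 rises to a double bond. N5-N2 rises to a triple bond.

Now count the neighbours again at the product end. N8 began bonded to C1 and N5, and it finishes bonded to C1 and C7. C1 began with three neighbours and finishes with two, N8 and its oxygen. That gives the aryl isocyanate `CC(=O)Oc1ccccc1N=C=O`, in which the ring is now attached through nitrogen. The two remaining atoms of the azide chain, N5 and N2, leave as the small molecule `N#N`. The acetate ester group stays on its ring carbon from one end of the step to the other.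

How far a bond has come means the share that it has made of its change in Wiberg bond order between the path's two ends; energies are electronic, at B3LYP-D3(BJ)/def2-SVP, in the gas phase, counted from the minimum at the reactant end of the path. 39.1 kcal/mol up to the saddle point, -50.3 kcal/mol from end to end of the path. The saddle point has C7-N8 at 2.12 Å (bond order 0.19), C7-C1 at 1.55 Å (bond order 0.81) and N8-N5 at 1.78 Å (bond order 0.49). There the three forming and breaking bonds have come 35% of their way on the mean; in its class, 165 steps computed alike, the median is 35% and eight of ten lie between 33% and 36%: this step lies at that median. Of these steps the half with a reaction energy of -47.7 kcal/mol or under has its saddle points at a median of 35%, the other half at 35%: within a point of each other: in this class the two halves do not part; this step is of the more downhill half. Three classes computed alike, in the order of their median reaction energies, each with that median and with the median of how far the bonds have come at its saddle points: this step's own class, 165 steps: -47.7 kcal/mol, 35%; 90 steps of the kind a [3,3]-sigmatropic rearrangement of an allylic imidate to an amide (the Overman type): -19.1 kcal/mol, 45%; 49 steps of the kind a loss of carbon monoxide from a pyrrole-2,3-dione to an imidoylketene: +39.7 kcal/mol, 75%. In this step's class the bonds have come within 2 points of the class's median in eight of ten or more of the steps: so much to allow for on a next step of the class. With the geometries unchanged, a better level, ωB97M-V/def2-TZVP, gives this step a barrier of 30.3 kcal/mol and a reaction energy of -57.9 kcal/mol. At ωB97M-V/def2-TZVP the median reaction energy for this step's class would be about -56 kcal/mol in place of -47.7 kcal/mol. At ωB97M-V/def2-TZVP the median reaction energy for the loss of carbon monoxide from a pyrrole-2,3-dione to an imidoylketene would be about +31 kcal/mol in place of +39.7 kcal/mol.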